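In `CO/[CH:9]=[C:1]([Si](C)(C)C)/[CH:8]=[CH:6]\[CH3:7]>>CO[CH2:9]/[C:1]([Si](C)(C)C)=[CH:8]\[CH:6]=[CH2:7]`, the bond H7-C7 has to break and the bond H7-C9 has to form. Does the drawing ask for anything else? It does. C7 is the methyl carbon at one end of the chain, and C9, the carbon that carries the methoxy group, stands at the other end. Between them lie C6, C8 and C1, and C1 carries the trimethylsilyl group. The drawn double bonds have to move as well: C7-C6 rises to a double bond, C8-C1 rises to a double bond, C6-C8 drops to a single bond and C1-C9 drops to a single bond. In the product, C9 is a methylene carbon carrying the methoxy group, and C7 is a terminal methylene carbon. As drawn, from left to right, this step is a [1,5]-sigmatropic hydrogen shift.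

What remains open cannot be read from the drawing. How high is the barrier, and how far does that number depend on the level of theory? The saddle point and the minima on both sides were optimised at B3LYP-D3(BJ)/def2-SVP; every other level named below is a single point on those same structures.

A number needs its terms fixed: what follows is electronic energy at B3LYP-D3(BJ)/def2-SVP in the gas phase, with each barrier counted from the reactant at its lowest located minimum, wherever nothing else is named. What does a change of level do to the barrier? Take M06-2X/def2-TZVP on the saddle point and the minima. In the calculation, set against B3LYP-D3(BJ)/def2-SVP, M06-2X/def2-TZVP//B3LYP-D3(BJ)/def2-SVP raises the barrier, counted from the reactant at its lowest located minimum, by 3.9 kcal/mol; both barriers are in electronic energy in the gas phase. And what of ωB97X-D/def2-SVP? On those structures, set against B3LYP-D3(BJ)/def2-SVP, ωB97X-D/def2-SVP//B3LYP-D3(BJ)/def2-SVP raises the barrier, counted from the reactant at its lowest located minimum, by 2.7 kcal/mol; both barriers are in electronic energy in the gas phase.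

A shift is a difference between two numbers. What are the barriers themselves, level by level? As computed, one set of structures, the saddle point and the minima on both sides as optimised at B3LYP-D3(BJ)/def2-SVP, gives a barrier in electronic energy above the reactant at its lowest located minimum in the gas phase of 33.7 kcal/mol at B3LYP-D3(BJ)/def2-SVP, 37.6 kcal/mol at M06-2X/def2-TZVP and 36.4 kcal/mol at ωB97X-D/def2-SVP.

One question is left: what separates the two ends of the step, reactant and product, at each level? The calculation gives a reaction energy that comes to 4.1 kcal/mol between the reactant and the product, each at its lowest located minimum, in electronic energy at B3LYP-D3(BJ)/def2-SVP in the gas phase. Next comes a reaction energy that comes to 3.3 kcal/mol between the reactant and the product, each at its lowest located minimum, in electronic energy at M06-2X/def2-TZVP//B3LYP-D3(BJ)/def2-SVP in the gas phase. Last stands a reaction energy that comes to 4.8 kcal/mol between the reactant and the product, each at its lowest located minimum, in electronic energy at ωB97X-D/def2-SVP//B3LYP-D3(BJ)/def2-SVP in the gas phase.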